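The bonds to be made and broken are read from `C1CC1[NH2+:9][BH3-:1].C1C[C:6](=[O:8])C1>>C1CC1[NH:9][BH2:1].C1C[CH:6]([OH:8])C1`: H9-N9 breaks and H9-O8 forms, which carries H9 from nitrogen to oxygen, and B1-H1 breaks and H1-C6 forms, which carries H1 from boron to carbon. The two atoms giving up a hydrogen, N9 and B1, are bonded to each other, and so are the two receiving one, C6 and O8. The first partner is an amine borane, with a formal positive charge on N9 and a formal negative charge on B1. Besides B1, N9 carries H9, one further hydrogen and a cyclopropyl ring, joined through one ring carbon; B1 carries H1 and two further hydrogens. The second partner is cyclobutanone, a four-membered ring in which C6 is the carbonyl carbon, double-bonded to O8 and flanked by two methylene groups. In the reaction C6-O8 drops to a single bond. The products are cyclobutanol, where C6 now bears the former H1 and O8 bears the former H9 as a hydroxyl group, and a neutral molecule in which N9 bears one hydrogen, B1 two, and neither atom has a formal charge.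
We have computed 41 reactions of this reaction's class ourselves and counted them into a card (the numbers of one class's reactions, counted together); as drawn, each of them is a transfer of two hydrogens from an amine borane to a carbonyl group; they all pair ammonia borane with an aldehyde whose formyl group stands on a saturated carbon, or a ketone, or an amine borane with formaldehyde, an aldehyde whose formyl group stands on a saturated carbon, or a ketone; their size: 8 to 11 non-hydrogen atoms in all. Electronic energies throughout, at ωB97M-V/def2-TZVP//B3LYP-D3(BJ)/def2-SVP in the gas phase; barriers are measured from the separated molecules. 3.4 kcal/mol is the card's median barrier, and 1.3 kcal/mol to 7.8 kcal/mol holds eight of ten of its barriers. For a member left out, the estimate by the others' median lies 2.3 kcal/mol from its calculated barrier on the mean; it comes within two kcal/mol for 46% of the members. This reaction's own estimate, made without it, is 3.4 kcal/mol. This reaction's own calculation finds a barrier of 6.1 kcal/mol. That lies inside the span of the card's middle eight tenths. Estimate and calculation lie 2.7 kcal/mol apart, the estimate too low; on the mean the card errs by 2.3 kcal/mol, so this miss is about as large. At the saddle point, in eight of ten of the card's reactions H9-O8 measures between 1.31 Å and 1.44 Å; the card's estimate is 1.39 Å, the calculated length 1.37 Å; in eight of ten of the card's reactions H1-C6 measures between 1.37 Å and 1.42 Å; the card's estimate is 1.40 Å, the calculated length 1.37 Å; in eight of ten of the card's reactions H9-N9 measures between 1.11 Å and 1.18 Å; the card's estimate is 1.13 Å, the calculated length 1.14 Å; in eight of ten of the card's reactions B1-H1 measures between 1.35 Å and 1.38 Å; the card's estimate is 1.36 Å, the calculated length 1.37 Å.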